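How high is the barrier for this step, `C/[CH:2]=[CH:5]/[CH2:9][Se@:1](C)=[O:6]>>C[C@@H:2]([CH:5]=[CH2:9])[O:6][Se:1]C`, and what does its transition state look like?

On seeing these structures the forecaster thought of selenium as a large and polarizable atom with a long and weak bond to carbon. Before we follow that thought, let us read the drawing together. On the left, Se1 carries a methyl group, the oxygen O6 and the methylene carbon C9. C9 is joined to C5, and C5 is double-bonded to C2, the carbon that bears the other methyl group. On the right, O6 is bonded to both Se1 and C2, while C5 and C9 make up a terminal double bond. So C2-O6 forms and C9-Se1 breaks. C5-C9 rises to a double bond, while C2-C5 and Se1-O6 each drop to a single bond. The two methyl groups stay on the atoms that carry them.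

The step drawn here, read from left to right, is a [2,3]-sigmatropic rearrangement of an allylic sulfoxide or selenoxide (the Mislow-Evans type).

The forecaster reasoned that the oxygen on selenium would be strongly nucleophilic and polarized. It reasoned that this oxygen and the weak carbon-selenium bond should let the rearrangement go readily. For the transition state, the forecaster expected a long incipient C2-O6 contact. The forecaster pictured C9-Se1 as elongated but not fully broken. It reasoned that a strong selenium-oxygen single bond and a new carbon-oxygen bond would make the step exothermic. The forecaster concluded that these features should point to an early transition state.

Those are expectations, reached with no calculation in hand. Now let us walk along the computed path, one item at a time.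

The calculation locates a saddle point with a single imaginary frequency of 224i cm-1. C2-O6 makes up 68% of the stretching of the two forming and breaking bonds in the imaginary mode, and C9-Se1 makes up 32% of the stretching of the two forming and breaking bonds in the imaginary mode.

Start with the new bond. The computed geometries have C2-O6 at 1.44 Å at the product end of the path and C2-O6 at 2.17 Å at the transition state. On the carbon-oxygen distance, the forecast of 2.10 Å for C2-O6 came out 0.07 Å too short, which counts as a hit.

Now the bond that breaks. It begins as C9-Se1 at 2.03 Å at the reactant end of the path and appears in the saddle point as C9-Se1 at 2.51 Å at the transition state. The forecast of 2.35 Å for C9-Se1 came out 0.16 Å too short.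

How much energy does this motion take? What follows is electronic energy at ωB97M-V/def2-TZVP on geometries from B3LYP-D3(BJ)/def2-SVP in the gas phase wherever nothing else is named, with each barrier counted from the minimum at the reactant end of the path. The climb comes out as a 15.5 kcal/mol barrier in electronic energy above the minimum at the reactant end of the path at ωB97M-V/def2-TZVP//B3LYP-D3(BJ)/def2-SVP in the gas phase. The blind forecast of 12.0 kcal/mol for the barrier in electronic energy above the minimum at the reactant end of the path at ωB97M-V/def2-TZVP//B3LYP-D3(BJ)/def2-SVP in the gas phase came out 3.5 kcal/mol too low. The step as a whole has a reaction energy in electronic energy between the minima at the two ends of the path at ωB97M-V/def2-TZVP//B3LYP-D3(BJ)/def2-SVP in the gas phase that comes to -15.7 kcal/mol.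

One question remains: how far have the bonds come at the saddle point? Bond orders are Wiberg bond orders in the IAO basis and charges are IAO charges, at B3LYP-D3(BJ)/def2-SVP. The reacting atoms form a ring of five atoms at the transition state. Within that ring stand C2-O6 with a bond order of 0.29 at the transition state, C9-Se1 with a bond order of 0.42 and Se1-O6 with a bond order of 1.17. The carbon chain carries C5-C9 with a bond order of 1.42 and C2-C5 with a bond order of 1.49. The charges belong here too. Selenium carries 1.08 e on Se1 at the reactant end of the path and then 0.75 e on Se1 at the transition state. The methylene carbon has -0.39 e on C9 at the reactant end of the path and then -0.29 e on C9 at the transition state.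

C2-O6 has made 29% of its change in bond order, and C9-Se1 has made 48% of its change in bond order. The two forming and breaking bonds have made 38% of their change in bond order on average, with a synchronicity of 0.75 at the transition state. The blind forecast that the transition state would be early holds: the transition state is early.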